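`CC/[N:4]=[C:3](\C)[O:6][C:8](C)=O`

Which bonds are made and broken at N4, O6 and C8 is read from the reaction `CC/[N:4]=[C:3](\C)[O:6][C:8](C)=O>>CC[N:4]([C:3](C)=[O:6])[C:8](C)=O`. The step drawn here, read from left to right, is a Mumm rearrangement. The reactant is an open chain in which N4, C3, O6 and C8 stand in that sequence. N4 bears an ethyl group and is double-bonded to C3; C3 bears a methyl group and is single-bonded to O6. C8 is the carbonyl carbon of an acetyl group, with its own methyl group and a doubly bonded oxygen. N4-C8 forms and O6-C8 breaks; C3-O6 rises to a double bond and C3-N4 drops to a single bond. The product is an imide: N4 bears the ethyl group and the two acetyl carbons C3 and C8, and O6 is the carbonyl oxygen on C3. As its zero a barrier has the reactant at its lowest located minimum; the barriers told here are electronic energies, all at B3LYP-D3(BJ)/def2-SVP; the geometries are those optimised in the gas phase, and a solvent model enters by single-point energies on them. For this step the calculation gives a barrier of 16.9 kcal/mol in a conductor-like polarizable continuum model of acetonitrile and of 16.4 kcal/mol in the SMD (solvation model based on density) continuum model of acetonitrile: the change of model shifts the barrier by -0.5 kcal/mol. With 155 steps of this class counted, eight of ten shifts lie from -0.8 kcal/mol to -0.3 kcal/mol, around a median of -0.5 kcal/mol; this step is one of the counted; it lies within that span. If a further step of this class is in question, take 0.5 kcal/mol off its barrier in the conductor-like model of acetonitrile to estimate the one in the SMD model of acetonitrile; that estimate has a margin of 0.3 kcal/mol, the span's greatest distance from the median; the margin tells how well the one model's barrier can stand in for the other's, nothing on either model's accuracy; more than half of the median shift is margin here (0.3 kcal/mol of 0.5 kcal/mol): the direction carries to a further step, the size much less so. Put to this step, the rule gives 16.9 kcal/mol less 0.5 kcal/mol, or 16.4 kcal/mol: to the tenth the barrier computed in the SMD model of acetonitrile; had nothing been taken off, 0.5 kcal/mol would lie between the two.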